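`O=C(c1ccoc1)[N:7]=[S@:4](c1ccccc1)[CH2:1][CH3:5]`

Sulfur S4 of the sulfilimine `[CH3:5][CH2:1][S@:4](=[N:7]C(=O)c1ccoc1)c1ccccc1` carries three groups: a phenyl ring, an ethyl chain bound through its methylene carbon C1, and the nitrogen N7, drawn with a double bond to the sulfur. N7 bears a carbonyl group, and the carbonyl carbon is joined to a furan ring at a ring carbon one atom removed from the ring oxygen. C5, the methyl end of the ethyl chain, holds three hydrogens, and H5 is one of them. The drawing gives S4 a fixed configuration. The reaction as drawn is `O=C(c1ccoc1)[N:7]=[S@:4](c1ccccc1)[CH2:1][CH3:5]>>[CH2:5]=[CH2:1].O=C(c1ccoc1)[NH:7][S:4]c1ccccc1`. As drawn, from left to right, this step is a syn elimination of a sulfilimine over five centres, the nitrogen taking the beta hydrogen, giving an alkene and a sulfenamide. Read with the labels, C1-S4 breaks, which takes the ethyl chain off the sulfur. H5-C5 breaks as well and H5-N7 forms, which hands H5 from the methyl end of the chain to the nitrogen. C5-C1 rises to a double bond, and these two carbons, with two hydrogens each, leave as ethene, `[CH2:5]=[CH2:1]`. The nitrogen-sulfur bond is drawn double in the sulfilimine and single in the sulfenamide `O=C([NH:7][S:4]c1ccccc1)c1ccoc1`, where N7 bears the former H5, the carbonyl carbon and S4, and S4 bears N7 and the phenyl ring. Both barriers count from the reactant at its lowest located minimum, at B3LYP-D3(BJ)/def2-SVP in the gas phase, with geometries and harmonic frequencies of that level; in this class one molecule passes through the saddle point. The zero-point energy is the vibrational energy left at absolute zero; the saddle point's share less the starting point's is added to the electronic barrier. For this step the calculation gives 23.8 kcal/mol in electronic energy and 20.0 kcal/mol with zero-point energy: its correction is -3.8 kcal/mol. A median correction of -3.7 kcal/mol comes from 95 counted steps of the class; the range -3.9 kcal/mol to -3.5 kcal/mol covers four of five; the step told here lies inside that range. To estimate a further step of this class, take 3.7 kcal/mol off its electronic barrier and expect to be within 0.2 kcal/mol, as for at least four in five counted steps. Here: 23.8 kcal/mol less 3.7 kcal/mol leaves 20.1 kcal/mol, against 20.0 kcal/mol computed: 0.1 kcal/mol apart, inside the margin. This step's electronic barrier is better taken from ωB97M-V/def2-TZVP, which on the same geometries gives 34.3 kcal/mol.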